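`C1CC1[C:5]#[CH:8].C[S:7][OH:4]`

The bonds to be made and broken are C5-H4, C8-S7 and O4-H4, in the reaction `C1CC1[C:5]#[CH:8].C[S:7][OH:4]>>C[S@@:7](/[CH:8]=[CH:5]/C1CC1)=[O:4]`. As drawn, from left to right, this step is a syn addition of a sulfenic acid to an alkyne over five centres, giving the vinyl sulfoxide. The alkyne `[CH:8]#[C:5]C1CC1` has a terminal carbon, C8, bearing one hydrogen, and an inner carbon, C5, bearing a cyclopropyl ring. In the sulfenic acid `C[S:7][OH:4]`, S7 carries a methyl group and O4, and O4 carries H4. Two bonds form: C5-H4, which places H4 on the inner alkyne carbon, and C8-S7, which joins sulfur to the terminal carbon. O4-H4 breaks. C5-C8, a triple bond in the alkyne, is a double bond in the product `C[S@:7](=[O:4])/[CH:8]=[CH:5]/C1CC1`, where O4 stands as the sulfoxide oxygen on S7. As drawn, S7 is a stereocentre, and S7 and the cyclopropyl ring lie trans across C5-C8. On geometries from B3LYP-D3(BJ)/def2-SVP throughout: electronic energies in the gas phase, with barriers from the separated molecules. 14.3 kcal/mol at B3LYP/def2-SVP, 8.9 kcal/mol at B3LYP-D3(BJ)/def2-SVP: this step's barrier moves by -5.4 kcal/mol between the two. The median move among 338 steps of its class computed alike is -6.4 kcal/mol; the middle eight tenths reach from -9.1 kcal/mol to -5.1 kcal/mol: this step lies inside that span. What to allow for on a next step of this class computed alike: 2.7 kcal/mol around the barrier at B3LYP/def2-SVP with the class's median added, as in eight of ten or more of these steps. This step's own barriers, 14.3 kcal/mol at B3LYP/def2-SVP and 8.9 kcal/mol at B3LYP-D3(BJ)/def2-SVP, differ by 5.4 kcal/mol; counting the median in, the sum is 7.9 kcal/mol, the distance 1.0 kcal/mol: within the allowance. This step is one of the 338 steps counted.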